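Start with what hangs on the atoms that react, as drawn: `CO[C:7]([O:1][CH2:2][C:8](c1ccc(F)cc1)=[CH2:4])=[S:6]>>CO[C:7](=[O:1])[S:6][CH2:4][C:8](c1ccc(F)cc1)=[CH2:2]`. As drawn, from left to right, this step is a [3,3] rearrangement of an O-allylic thiono compound to the S-allylic thiolo compound, drawn as one step.

The left side is `[CH2:4]=[C:8]([CH2:2][O:1][C:7](=[S:6])OC)c1ccc(F)cc1`. Its centre is C7, a carbon with three partners: a methoxy group, the sulfur S6 held by a double bond, and the oxygen O1 held by a single bond. S6 has no other partner. O1 is joined to C2, a methylene carbon, and C2 is joined to C8. C8 carries a para-fluorophenyl group and has a double bond to C4, a terminal methylene.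

The right side is `[CH2:2]=[C:8]([CH2:4][S:6][C:7](=[O:1])OC)c1ccc(F)cc1`, an isomer of the left side. Here C7 is a carbonyl carbon, with O1 as its doubly bound partner and S6 as its singly bound one. S6 now has two carbon partners, C7 and C4. C4 is a methylene carbon joined to C8 by a single bond, and C2 is the terminal methylene, doubly bound to C8.

The new bond on the product side is S6-C4, from sulfur to carbon. The bond that is gone is O1-C2, from oxygen to carbon. C7-O1 rises to a double bond, and S6-C7 drops to a single bond. In the carbon chain, C2-C8 rises to a double bond, and C8-C4 drops to a single bond. These changes touch six atoms: O1, C2, C8, C4, S6 and C7.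

The two levels differ in how the energy is computed, not in the structures: the geometries are those of B3LYP-D3(BJ)/def2-SVP; a reaction energy is the difference between the reactant and the product, each at its lowest located minimum; the energies are electronic, in the gas phase. This step's reaction energy reads -14.9 kcal/mol at M06-2X/def2-TZVP and -16.2 kcal/mol at ωB97M-V/def2-TZVP: the reaction energy shifts by -1.3 kcal/mol. Among the 344 steps counted for this class, the same change of level shifts the reaction energy by -1.4 kcal/mol in the median, by -1.8 kcal/mol to -1.1 kcal/mol in eight of ten; among those counted, this step lies inside that span. As to a further step of the class, take 1.4 kcal/mol off the value at M06-2X/def2-TZVP, and the result estimates that step's reaction energy at ωB97M-V/def2-TZVP, usually to within 0.4 kcal/mol (how far that span reaches from its median); the margin tells how well the one level can stand in for the other in this class, not how accurate either is. On this step: -14.9 kcal/mol less 1.4 kcal/mol gives -16.3 kcal/mol; the value computed at ωB97M-V/def2-TZVP is -16.2 kcal/mol; the difference, 0.1 kcal/mol, is inside the margin.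

How often such an estimate holds was counted on some computed cases of the class; for further cases it may hold less often.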